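`CO[c:6]1c(=O)o[cH:2][cH:8][cH:1]1.c1csc([C:5]#[CH:9])c1>>CO[C@@:6]12C(=O)O[C@@H:2]([CH:8]=[CH:1]1)[CH:9]=[C:5]2c1cccs1`

`CO[c:6]1c(=O)o[cH:2][cH:8][cH:1]1.C[C:5]#[CH:9]>>CO[C@:6]12C(=O)O[C@H:2]([CH:8]=[CH:1]1)[CH:9]=[C:5]2C`

Read from left to right, both reactions drawn here are of one class: each is a Diels-Alder reaction of a 2-pyrone with an alkyne.

Both reactions start from the same pyrone and use the same ring atoms. The pyrone is a six-membered ring of five carbons and one oxygen. The ring oxygen is bonded to the carbonyl carbon on one side and to C2 on the other; the carbonyl carbon is bonded to C6, which carries a methoxy group. C6, C1, C8 and C2 run round the ring in that order and make up the diene. Its partner in both reactions is a terminal alkyne, with a hydrogen on C9 and a substituent on C5. Two bonds form: C6-C5 and C2-C9. None breaks as drawn. C6-C1 and C8-C2 drop to single bonds, C1-C8 rises to a double bond, and C5-C9 goes from a triple to a double bond.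

The one change is the group on C5. The 2-thienyl member has a five-membered ring of four carbons and one sulfur there, joined through the ring carbon next to sulfur. The methyl member has a methyl group there. In each case the group sits directly on a reacting atom.

Each product is a bicycle with C6 and C2 as bridgeheads, joined by three bridges of two atoms each: the lactone unit, C1-C8 and C5-C9. The methoxy group stays on C6, and the varied group stays on C5, now an alkene carbon next to C6.

Which barrier is the lower is said only for gaps over 1.0 kcal/mol; the zero of both barriers is the separated molecules; the energies at both levels rest on the geometries optimised at B3LYP-D3(BJ)/def2-SVP; the kind of energy and the medium stay the same throughout: electronic energy, in the gas phase.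

The barriers at B3LYP/def2-SVP are 24.0 kcal/mol for the 2-thienyl member and 26.3 kcal/mol for the methyl member: the two lie 2.3 kcal/mol apart, and the 2-thienyl member has the lower barrier.

At B3LYP-D3(BJ)/def2-SVP one finds a barrier of 11.7 kcal/mol for the 2-thienyl member and of 17.5 kcal/mol for the methyl member; the 2-thienyl member's is the lower by 5.8 kcal/mol.

With the change of level the 2-thienyl member's barrier moves by -12.3 kcal/mol and the methyl member's by -8.8 kcal/mol; taken as the methyl member's barrier less the 2-thienyl member's, the gap is +2.3 kcal/mol at B3LYP/def2-SVP and +5.8 kcal/mol at B3LYP-D3(BJ)/def2-SVP, a move of 3.5 kcal/mol.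

Across 533 counted pairs of 315 reactions in this class, a single barrier moves by a median of 9.3 kcal/mol, the gap of a pair by a median of 0.9 kcal/mol, signs left aside; eight of ten gaps stay within 2.0 kcal/mol; among the 329 pairs with a called gap at B3LYP/def2-SVP the order is the same at B3LYP-D3(BJ)/def2-SVP for 238, the other way round for 6 and too close to call for 85; the count takes in this pair too.

When a further pair of the class is taken up, carry the gap over from B3LYP/def2-SVP to B3LYP-D3(BJ)/def2-SVP unchanged and allow 2.0 kcal/mol, which covers eight cases of ten; a single barrier is another matter: its median move, 9.3 kcal/mol, is at least twice the gap's, 0.9 kcal/mol; these numbers leave aside how near either level comes to the truth.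

The gap of this pair moves by 3.5 kcal/mol, which lies beyond the 2.0 kcal/mol that covers eight cases of ten; and the order stands: the lower barrier is the 2-thienyl member's at B3LYP/def2-SVP and at B3LYP-D3(BJ)/def2-SVP.

How often such an estimate holds was counted on some computed cases of the class; for further cases it may hold less often.

With the geometries unchanged, a better level, ωB97M-V/def2-TZVP, gives barriers of 20.3 kcal/mol for the 2-thienyl member and 23.3 kcal/mol for the methyl member.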